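Start with what sits on the reacting atoms in `C[Si](C)(C)[N:1]=[N+:4]=[N-:6].N#CC[CH:2]=[CH2:5]>>C[Si](C)(C)[N:1]1[N:4]=[N:6][C@@H:2](CC#N)[CH2:5]1`. N1, one end of the azide chain, carries a trimethylsilyl group, and N6 at the other end carries no substituent. On the alkene, C2 bears a methylene with a cyano group on it, and C5 is a bare methylene end. Which bonds must form? N1-C5 forms and N6-C2 forms, and a ring of five atoms closes.

The step drawn here, read from left to right, is a 1,3-dipolar cycloaddition of an azide to an alkene.

What would you expect from the structures alone? The forecaster reasoned that a methylene insulated the cyano group from the double bond. It reasoned that the azide would have to bend at a cost in energy. The forecaster expected little frontier-orbital help from either partner. The silyl group on N1 was expected to raise the barrier slightly. The forecaster concluded that the step would be a slow one. The forecaster reasoned that two new sigma bonds would replace one carbon-carbon pi bond and one nitrogen-nitrogen pi bond. It expected a release of energy trimmed by the azide's lost stabilisation and by three adjacent nitrogens in the ring.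

Now you need a frame for the numbers. The setting, unless another is named: electronic energy, ωB97M-V/def2-TZVP//B3LYP-D3(BJ)/def2-SVP, the gas phase, with a barrier measured from the separated molecules.

How high is the pass? The calculation gives a 19.7 kcal/mol barrier above the separated molecules, in electronic energy at ωB97M-V/def2-TZVP//B3LYP-D3(BJ)/def2-SVP in the gas phase. The blind forecast of 23.0 kcal/mol for the barrier in electronic energy above the separated molecules at ωB97M-V/def2-TZVP//B3LYP-D3(BJ)/def2-SVP in the gas phase proved 3.3 kcal/mol too high.

But is that the only number you can call the barrier? Walk through the kinds of energy, one at a time. Next comes a 21.1 kcal/mol barrier above the separated molecules, in electronic energy with zero-point energy at ωB97M-V/def2-TZVP//B3LYP-D3(BJ)/def2-SVP in the gas phase. After that you reach a 20.3 kcal/mol barrier above the separated molecules, in enthalpy at ωB97M-V/def2-TZVP//B3LYP-D3(BJ)/def2-SVP in the gas phase. Then you meet a 34.4 kcal/mol barrier above the separated molecules, in free energy (harmonic, 1 atm) at ωB97M-V/def2-TZVP//B3LYP-D3(BJ)/def2-SVP in the gas phase. Treating the soft vibrations differently yields a 35.1 kcal/mol barrier above the separated molecules, in free energy (low modes after Grimme, 1 atm) at ωB97M-V/def2-TZVP//B3LYP-D3(BJ)/def2-SVP in the gas phase.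

The standard state of a free energy for dissolved molecules is a fixed reference concentration, the molar one, at which each species is counted. Switch to that state and you have a 32.5 kcal/mol barrier above the separated molecules, in free energy (harmonic, 1 M) at ωB97M-V/def2-TZVP//B3LYP-D3(BJ)/def2-SVP in the gas phase. The last combination is a 33.2 kcal/mol barrier above the separated molecules, in free energy (low modes after Grimme, 1 M) at ωB97M-V/def2-TZVP//B3LYP-D3(BJ)/def2-SVP in the gas phase.

Now keep the structures and change the method. One set of structures, the saddle point and the minima on both sides as optimised at B3LYP-D3(BJ)/def2-SVP, gives a barrier in electronic energy above the separated molecules in the gas phase of 13.4 kcal/mol at B3LYP-D3(BJ)/def2-SVP, 21.1 kcal/mol at B3LYP/6-31G(d), 15.7 kcal/mol at M06-2X/6-31G(d), 17.6 kcal/mol at ωB97X-D/def2-SVP and 19.7 kcal/mol at ωB97M-V/def2-TZVP. Set each against the geometry's own level. In electronic energy in the gas phase, the change from B3LYP-D3(BJ)/def2-SVP to B3LYP/6-31G(d)//B3LYP-D3(BJ)/def2-SVP raises the barrier, counted from the separated molecules, by 7.7 kcal/mol. Next, in electronic energy in the gas phase, the change from B3LYP-D3(BJ)/def2-SVP to M06-2X/6-31G(d)//B3LYP-D3(BJ)/def2-SVP raises the barrier, counted from the separated molecules, by 2.3 kcal/mol. And in electronic energy in the gas phase, the change from B3LYP-D3(BJ)/def2-SVP to ωB97X-D/def2-SVP//B3LYP-D3(BJ)/def2-SVP raises the barrier, counted from the separated molecules, by 4.2 kcal/mol.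

What does a continuum medium do to the pass? Going from the gas phase to a conductor-like polarizable continuum model of toluene at B3LYP-D3(BJ)/def2-SVP, in electronic energy, raises the barrier, counted from the separated molecules, by 1.8 kcal/mol. Going from the gas phase to the SMD (solvation model based on density) continuum model of toluene at B3LYP-D3(BJ)/def2-SVP, in electronic energy, moves the barrier, counted from the separated molecules, by 0.1 kcal/mol: the two values count as about the same. Going from the gas phase to a conductor-like polarizable continuum model of acetonitrile at B3LYP-D3(BJ)/def2-SVP, in electronic energy, raises the barrier, counted from the separated molecules, by 3.2 kcal/mol. Going from the gas phase to the SMD (solvation model based on density) continuum model of acetonitrile at B3LYP-D3(BJ)/def2-SVP, in electronic energy, raises the barrier, counted from the separated molecules, by 1.4 kcal/mol.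

Where does the step lead? The step shows a -18.7 kcal/mol reaction energy between the minima at the two ends of the path, in electronic energy at ωB97M-V/def2-TZVP//B3LYP-D3(BJ)/def2-SVP in the gas phase. The geometry's own level shows a -13.9 kcal/mol reaction energy between the minima at the two ends of the path, in electronic energy at B3LYP-D3(BJ)/def2-SVP in the gas phase. The step also has a -25.2 kcal/mol reaction energy between the separate, relaxed molecules of the two sides, in electronic energy at ωB97M-V/def2-TZVP//B3LYP-D3(BJ)/def2-SVP in the gas phase. The blind forecast of -24.0 kcal/mol for the reaction energy in electronic energy between the separate, relaxed molecules of the two sides at ωB97M-V/def2-TZVP//B3LYP-D3(BJ)/def2-SVP in the gas phase proved 1.2 kcal/mol too high, which counts as a hit.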